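In `C[c:1]1nc[cH:8][n:4][n:6]1.C[C:7]#[C:3]Br>>C[c:1]1nc[cH:8][c:7](C)[c:3]1Br.[N:4]#[N:6]` a methyl group sits on C1 of the ring and a hydrogen on C8; next to C1 stands an unlabelled ring nitrogen, and next to C8 an unlabelled ring carbon with its hydrogen. On the alkyne, C7 bears a methyl group and C3 a bromine atom. The step drawn here, read from left to right, is a Diels-Alder reaction of a triazine or pyridazine with an alkyne in which dinitrogen leaves in the same kinetic step. From the saddle point the path followed at this level leads down to the aromatic ring and dinitrogen and passes the bicyclic adduct's geometry without stopping at a minimum. On the left stand two molecules. `C[c:1]1nc[cH:8][n:4][n:6]1` is a methyl triazine, a six-membered ring of three carbons and three nitrogens in which N6 and N4 are bonded to each other, N6 to C1 and N4 to C8. `C[C:7]#[C:3]Br` is bromopropyne, with C3-C7 as its triple bond. On the right stand `C[c:7]1[cH:8]cn[c:1](C)[c:3]1Br`, a pyridine, which is a six-membered ring with one nitrogen, and `[N:4]#[N:6]`, dinitrogen. The new bonds on the product side are C1-C3 and C8-C7, and they tie the two alkyne carbons into the ring in the place of N6 and N4. Gone are C1-N6 and N4-C8. N6 and N4 leave as a pair, and N6-N4 is drawn as a triple bond in dinitrogen. C3-C7 ends as a ring bond of the pyridine. In the new ring C3, with its bromine, stands between C1 and C7, and both of these carry a methyl group. Electronic energies in the gas phase are used throughout; one set of geometries, optimised at B3LYP-D3(BJ)/def2-SVP, serves both levels; by reaction energy is meant the difference between the separate, relaxed molecules of the two sides. At M06-2X/def2-TZVP this step's reaction energy is -102.8 kcal/mol; at ωB97M-V/def2-TZVP it is -104.7 kcal/mol; the shift is -1.9 kcal/mol. For this class (156 counted steps), the median shift is -1.3 kcal/mol, with eight of ten between -2.0 kcal/mol and -0.8 kcal/mol; this step, one of those counted, lies inside that span. As to a further step of the class, its reaction energy at M06-2X/def2-TZVP less 1.3 kcal/mol stands for the one at ωB97M-V/def2-TZVP, give or take 0.7 kcal/mol, as far as that span reaches from the median; such a margin covers the move from one level to the other and says nothing of the error left at the second. This step by the rule: -102.8 kcal/mol less 1.3 kcal/mol comes to -104.1 kcal/mol; at ωB97M-V/def2-TZVP the calculation gives -104.7 kcal/mol, 0.6 kcal/mol away, inside the margin.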